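`c1cc([C@@H:4]([F:3])[CH2:2][SiH3:8])ccn1>>[F:3][SiH3:8].c1cc([CH:4]=[CH2:2])ccn1`

`Fc1ccccc1[C@@H:4]([F:3])[CH2:2][SiH3:8]>>Fc1ccccc1[CH:4]=[CH2:2].[F:3][SiH3:8]`

The two reactions drawn here belong to one class: read from left to right, each is a four-centre beta-elimination of a 2-substituted ethylsilane.

Same in the 4-pyridyl member and the 2-fluorophenyl member: a two-carbon chain, C2 and C4. C2 is a methylene carrying a silyl group, with Si8 bearing three hydrogens. C4 bears one hydrogen, the fluorine F3 and an aromatic ring. The bond changes are the same in both reactions: Si8-F3 forms, Si8-C2 breaks, C4-F3 breaks, and C2-C4 rises to a double bond.

What differs is the ring on C4, so the changed group sits directly on a reacting atom, the carbon that gives up F3. In the 4-pyridyl member it is a six-membered ring with one nitrogen, attached to C4 through the ring carbon opposite that nitrogen. In the 2-fluorophenyl member it is a benzene ring, and the ring carbon next to the point of attachment carries a fluorine. That ring fluorine is a separate atom from F3 and stays on the ring from left to right.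

Products in both: fluorosilane, with F3 on Si8 and the three hydrogens kept, and an alkene with C2 as its methylene end and the ring still on C4.

Both members' barriers are counted from the reactant at its lowest located minimum; which barrier is the lower is said only for gaps over 1.0 kcal/mol; one set of geometries, from B3LYP-D3(BJ)/def2-SVP, serves both kinds of energy, and the harmonic frequencies come from there too; the level B3LYP-D3(BJ)/def2-SVP and the gas phase hold for every barrier here; for the free energies every molecule counts as an ideal gas at 1 atm and 298.15 K.

In electronic energy one finds a barrier of 33.5 kcal/mol for the 4-pyridyl member and of 32.4 kcal/mol for the 2-fluorophenyl member; the gap is 1.1 kcal/mol, and the lower barrier is the 2-fluorophenyl member's.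

In free energy the barrier is 32.3 kcal/mol for the 4-pyridyl member and 30.6 kcal/mol for the 2-fluorophenyl member; the 2-fluorophenyl member's is the lower by 1.7 kcal/mol.

From electronic energy to free energy the 4-pyridyl member's barrier moves by -1.2 kcal/mol and the 2-fluorophenyl member's by -1.8 kcal/mol; the gap, the 2-fluorophenyl member's barrier less the 4-pyridyl member's, goes from -1.1 kcal/mol to -1.7 kcal/mol: a move of 0.6 kcal/mol.

Over 174 counted pairs, made of 131 reactions of this class, the same change of the kind of energy moves a barrier by 1.3 kcal/mol in the median and a pair's gap by 0.6 kcal/mol, sizes without sign; eight of ten gaps move by 1.2 kcal/mol or less; of the 141 pairs whose gap is called in electronic energy, the order is kept in free energy by 125, turned round by none and too close to call for 16; the count holds this pair too.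

When a further pair of the class is taken up, take the gap in electronic energy as the estimate of the gap in free energy, usually to within 1.2 kcal/mol; a single barrier is another matter: its median move, 1.3 kcal/mol, is at least twice the gap's, 0.6 kcal/mol; none of these numbers says how accurate the harmonic treatment is.

Worked on this pair: a move of 0.6 kcal/mol, within the 1.2 kcal/mol that eight of ten keep; and the order stands: the lower barrier is the 2-fluorophenyl member's in electronic energy and in free energy.

How often such an estimate holds was counted on some computed cases of the class; for further cases it may hold less often.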